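Note to self: sort out what "the barrier" means for this one step, and keep the numbers straight for later.

The step as drawn: `C[C:9](C)=[CH:7][CH2:5][O:4][S@:1](=O)C1CC1>>C[C:9](C)([CH:7]=[CH2:5])[S@@:1](=O)(C1CC1)=[O:4]`. C9 carries two methyl groups and is double-bonded to C7. C7 is joined to C5, a methylene end, and C5 is joined to O4. S1 holds O4, another oxygen and a cyclopropyl ring.

As drawn, from left to right, this step is a [2,3] rearrangement of an allyl sulfinate to an allyl sulfone.

Reading the two ends against each other: the new bond C9-S1 forms and C5-O4 breaks. C7-C5 rises to a double bond, C9-C7 drops to a single bond, and O4-S1 rises to a double bond. The reacting atoms form a ring of five atoms at the transition state.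

So what is open? How high is this saddle point above the reactant? Which number do I get for each kind of energy? How far does it move on the same geometries when the level changes, and how far in a continuum solvent? And where does the step end up?

First the convention: what follows is electronic energy at ωB97M-V/def2-TZVP on geometries from B3LYP-D3(BJ)/def2-SVP in the gas phase, with each barrier counted from the reactant at its lowest located minimum, wherever nothing else is named. On that footing the step has a barrier of 33.6 kcal/mol above the reactant at its lowest located minimum, in electronic energy at ωB97M-V/def2-TZVP//B3LYP-D3(BJ)/def2-SVP in the gas phase.

Now up the ladder of energy kinds. Zero-point energy is the vibrational energy that every molecule keeps even in its lowest vibrational state. With that term included, the step has a barrier of 32.3 kcal/mol above the reactant at its lowest located minimum, in electronic energy with zero-point energy at ωB97M-V/def2-TZVP//B3LYP-D3(BJ)/def2-SVP in the gas phase.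

Enthalpy is the next rung, and there the step has a barrier of 32.0 kcal/mol above the reactant at its lowest located minimum, in enthalpy at ωB97M-V/def2-TZVP//B3LYP-D3(BJ)/def2-SVP in the gas phase.

Free energy comes after that, where the step has a barrier of 34.3 kcal/mol above the reactant at its lowest located minimum, in free energy (harmonic, 1 atm) at ωB97M-V/def2-TZVP//B3LYP-D3(BJ)/def2-SVP in the gas phase.

Moved to the other standard state, it has a barrier of 34.3 kcal/mol above the reactant at its lowest located minimum, in free energy (harmonic, 1 M) at ωB97M-V/def2-TZVP//B3LYP-D3(BJ)/def2-SVP in the gas phase.

With the low modes handled separately, it has a barrier of 33.2 kcal/mol above the reactant at its lowest located minimum, in free energy (low modes after Grimme, 1 atm) at ωB97M-V/def2-TZVP//B3LYP-D3(BJ)/def2-SVP in the gas phase.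

That same treatment at the other standard state gives a barrier of 33.2 kcal/mol above the reactant at its lowest located minimum, in free energy (low modes after Grimme, 1 M) at ωB97M-V/def2-TZVP//B3LYP-D3(BJ)/def2-SVP in the gas phase.

Next question: what do other levels make of the same structures? Keeping the structures of the saddle point and of the minima on both sides as B3LYP-D3(BJ)/def2-SVP gave them, the barrier in electronic energy above the reactant at its lowest located minimum in the gas phase is 32.1 kcal/mol at B3LYP-D3(BJ)/def2-SVP, 34.2 kcal/mol at B3LYP/6-31G(d), 31.0 kcal/mol at B3LYP-D3(BJ)/6-31G(d) and 33.6 kcal/mol at ωB97M-V/def2-TZVP.

Written as shifts from the level that built the geometries, in electronic energy in the gas phase, the change from B3LYP-D3(BJ)/def2-SVP to B3LYP/6-31G(d)//B3LYP-D3(BJ)/def2-SVP raises the barrier, counted from the reactant at its lowest located minimum, by 2.1 kcal/mol.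

Alongside it, in electronic energy in the gas phase, the change from B3LYP-D3(BJ)/def2-SVP to B3LYP-D3(BJ)/6-31G(d)//B3LYP-D3(BJ)/def2-SVP lowers the barrier, counted from the reactant at its lowest located minimum, by 1.1 kcal/mol.

Continuum solvent comes last, with two solvents and two models for each.

For the first solvent, going from the gas phase to a conductor-like polarizable continuum model of acetonitrile at B3LYP-D3(BJ)/def2-SVP, in electronic energy, lowers the barrier, counted from the reactant at its lowest located minimum, by 2.9 kcal/mol.

With its other model, going from the gas phase to the SMD (solvation model based on density) continuum model of acetonitrile at B3LYP-D3(BJ)/def2-SVP, in electronic energy, lowers the barrier, counted from the reactant at its lowest located minimum, by 2.0 kcal/mol.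

For the second solvent, going from the gas phase to a conductor-like polarizable continuum model of toluene at B3LYP-D3(BJ)/def2-SVP, in electronic energy, lowers the barrier, counted from the reactant at its lowest located minimum, by 1.5 kcal/mol.

With its other model, going from the gas phase to the SMD (solvation model based on density) continuum model of toluene at B3LYP-D3(BJ)/def2-SVP, in electronic energy, moves the barrier, counted from the reactant at its lowest located minimum, by 0.6 kcal/mol: the two values count as about the same.

That leaves the far end of the path.

The step shows a 3.6 kcal/mol reaction energy between the minima at the two ends of the path, in electronic energy at B3LYP-D3(BJ)/def2-SVP in the gas phase.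

It shows a -9.9 kcal/mol reaction energy between the minima at the two ends of the path, in electronic energy at ωB97M-V/def2-TZVP//B3LYP-D3(BJ)/def2-SVP in the gas phase.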